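Good morning, everyone. Read the groups off the drawing with me: `Cl/[CH:3]=[CH:5]/[CH:9]=[O:1].C1C[CH:7]=[CH:6]O1>>Cl[C@@H:3]1[CH:5]=[CH:9][O:1][C@H:6]2OCC[C@@H:7]12`. On the left you have an open chain of four atoms, C3, C5, C9 and O1, plus a chlorine. The chlorine sits on C3, and C3 is double-bonded to C5. C5 is single-bonded to C9, and C9 is an aldehyde carbon, carrying one hydrogen and double-bonded to O1. The second molecule is a ring of five atoms with one oxygen in it. Its double bond is C7-C6. C6 carries the ring oxygen, and C7 carries a ring methylene.

Now compare the two sides of the arrow, and you can see what must happen to the bonds. C3-C7 forms and O1-C6 forms, so C3 and O1, the two ends of the chain, are tied to the two ends of the double bond in the ring. C5-C9 rises to a double bond. C3-C5 drops to a single bond, C9-O1 drops to a single bond, and C7-C6 drops to a single bond. C3 keeps its chlorine, and C6 ends up bonded to two oxygens, O1 and the ring oxygen. The two rings of the drawn product share C7-C6. C3, C5, C9, O1, C6 and C7 form a ring of six atoms at the transition state, and its shape is exo.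

As drawn, from left to right, this step is a hetero-Diels-Alder reaction of a heterodiene with an alkene.

For everything below, bond orders are Wiberg bond orders in the IAO basis. In the same way, energies are given in electronic energy at B3LYP-D3(BJ)/def2-SVP in the gas phase and a barrier is counted from the complex of the two partners, unless something else is named.

Where does the transition state lie? The transition state comes at 37% of the stretch of the path in which the bonds change. And the bonds as a whole? Judged by how far the bond changes have come at the transition state, 34% on average (under 40% early, over 60% late), the transition state is early; the per cent of the stretch says where it lies on the way, which is another measure. How high is it? The climb comes out as a barrier of 18.2 kcal/mol at B3LYP-D3(BJ)/def2-SVP in the gas phase, in electronic energy, above the complex of the two partners. Beside it stands a barrier of 22.4 kcal/mol at ωB97M-V/def2-TZVP//B3LYP-D3(BJ)/def2-SVP in the gas phase, in electronic energy, above the complex of the two partners.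

Which of the two new bonds has come further there? At the transition state, C3-C7 is further along than O1-C6. And do C3-C7 and O1-C6 change together or one after the other? Along the path O1-C6 lags behind C3-C7. Along the path the bonds change in one stage. C3-C7 has made half of its change by 39% of the stretch of the path in which the bonds change, and O1-C6 has made half of its change by 63% of that stretch.

Take C3-C7 and O1-C6 at the next point: the point at 49% of the stretch of the path in which the bonds change has an electronic energy at B3LYP-D3(BJ)/def2-SVP in the gas phase of 14.5 kcal/mol above the complex of the two partners, with 1.87 Å for C3-C7 (bond order 0.71), 2.18 Å for O1-C6 (0.33). Stay with O1 and C6: the point at 99% of that stretch has an energy of -20.3 kcal/mol, with 1.53 Å for C3-C7 (bond order 0.98), 1.50 Å for O1-C6 (0.86). Note that at 99% of that stretch the path is not yet at its end: the energy there lies 5.7 kcal/mol above the minimum at the product end of the path. The calculation gives a reaction energy of -26.0 kcal/mol at B3LYP-D3(BJ)/def2-SVP in the gas phase, in electronic energy, between the minima at the two ends of the path.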